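`Clc1cccc([C:9]2=[CH:4][CH:1]=[CH:8][C@H:6]2[SiH3:3])c1`

A: The silyl group sits on C6 of a five-membered ring, and C6 also carries a hydrogen. One neighbour of C6 is C9, which bears the chlorophenyl group; the other neighbour is C8, which bears a hydrogen. The step as drawn is `Clc1cccc([C:9]2=[CH:4][CH:1]=[CH:8][C@H:6]2[SiH3:3])c1>>Clc1cccc([C:9]2=[CH:6][C@H:8]([SiH3:3])[CH:1]=[CH:4]2)c1`.

B: Where does the silyl group stand on the right-hand side?

A: On C8. The chlorophenyl group stays on C9, and C6 keeps its hydrogen. C1 and C4 complete the ring, each with a hydrogen of its own; C1 is joined to C8, and C4 is joined to C9.

B: Which bonds have to change?

A: Si3-C6 breaks and Si3-C8 forms as a new bond. On the left the double bonds are C8-C1 and C4-C9, and each drops to a single bond. C6-C9 and C1-C4 are single on the left, and each rises to a double bond. The step drawn here, read from left to right, is a [1,5]-sigmatropic shift of a silyl group around a cyclopentadiene ring.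

B: Take the structures alone, with no energies yet. What would a forecaster make of this?

A: The forecaster reasoned that the ring skeleton would stay in place while silicon leaned across from one ring carbon to the next. It pictured silicon bridging C6 and C8 in one transition state. The forecaster reasoned that long and soft bonds to carbon would make silicon a good migrating group, and that the barrier should be low.

B: And the timing of the two silicon bonds?

A: The forecaster assumed that breaking and making would run as a single concerted motion. It expected neither bond to change clearly ahead of the other.

B: Where should that put the transition state?

A: The forecaster expected the transition state near the midpoint. The path would run in one continuous stage, with no intermediate or shoulder.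

B: Then to the calculation. From where are the energies counted, and what do the bond orders mean?

A: For all that comes, barriers are counted from the minimum at the reactant end of the path; unless something else is named they are given in electronic energy, in the gas phase, at B3LYP-D3(BJ)/def2-SVP. Charges are IAO charges and bond orders are Wiberg bond orders in the IAO basis.

B: What is there to look at on the climb?

A: The thing to look at is silicon and its two ring carbons, C8 and C6. On the climb, at 24% of the stretch of the path in which the bonds change the electronic energy at B3LYP-D3(BJ)/def2-SVP in the gas phase is 9.4 kcal/mol above the minimum at the reactant end of the path, with Si3-C8 at 2.35 Å (bond order 0.17), Si3-C6 at 2.00 Å (0.69).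

B: Where does the saddle point come, and how high is it?

A: The transition state comes at 45% of the stretch of the path in which the bonds change. Crossing it costs a 14.7 kcal/mol barrier in electronic energy above the minimum at the reactant end of the path at B3LYP-D3(BJ)/def2-SVP in the gas phase. Beside that stands a 12.5 kcal/mol barrier in electronic energy above the minimum at the reactant end of the path at ωB97M-V/def2-TZVP//B3LYP-D3(BJ)/def2-SVP in the gas phase. On the height of the saddle point, the blind forecast of 14.0 kcal/mol for the barrier in electronic energy above the minimum at the reactant end of the path at B3LYP-D3(BJ)/def2-SVP in the gas phase was 0.7 kcal/mol too low, which counts as a hit. The blind forecast that the transition state would be central holds: judged by how far the bond changes have come, the transition state is central.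

B: Do the two silicon bonds change together or one after the other?

A: Si3-C8 reaches half of its change at 43% of the stretch of the path in which the bonds change, and Si3-C6 reaches half of its change at 44% of that stretch. As to the sequence, the blind forecast that the two bonds would change together along the path is left without a verdict here.

B: And the path as a whole, does it break into parts?

A: The forecast that the path would run in one stage holds: along the path the bonds change in one stage.

B: What is left to look at past the saddle point?

A: The same two silicon contacts. Past the saddle point, at 76% of the stretch of the path in which the bonds change the electronic energy at B3LYP-D3(BJ)/def2-SVP in the gas phase is 7.7 kcal/mol above the minimum at the reactant end of the path, with Si3-C8 at 1.96 Å (bond order 0.74), Si3-C6 at 2.46 Å (0.11). At 76% of that stretch the path is not yet at its end: the energy there lies 5.9 kcal/mol above the minimum at the product end of the path. The step carries a 1.8 kcal/mol reaction energy in electronic energy between the minima at the two ends of the path at B3LYP-D3(BJ)/def2-SVP in the gas phase.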